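`C/[N+:1]([O-:6])=[CH:3]/c1ccc(Cl)cc1.C/[CH:8]=[CH:7]/C=O`

Let us start with the ring, and you can count it with me: C3, N1, O6, C8 and C7, five reacting atoms in a cycle. Three of them come from `C/[N+:1]([O-:6])=[CH:3]/c1ccc(Cl)cc1`, where N1 carries a formal positive charge, O6 a formal negative one, and C3 holds the chlorophenyl group. The other two come from `C/[CH:8]=[CH:7]/C=O`, where C8 bears a methyl group and C7 bears the aldehyde group. The product is `C[N:1]1[O:6][C@@H:8](C)[C@H:7](C=O)[C@H:3]1c1ccc(Cl)cc1`, a five-membered ring holding one nitrogen and one oxygen next to each other.

What has to happen? Two bonds form: C3-C7 is a new bond between carbons, and O6-C8 is a new bond from oxygen to carbon. Inside the partners, C3-N1 drops to a single bond, and C7-C8 drops to a single bond. The calculated transition state has the endo arrangement, with the aldehyde's carbonyl group s-cis to the reacting C7-C8 double bond.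

That leaves you with questions which the drawing alone cannot settle. How many stages does the path have? Where on it does the transition state lie? Which of the two new bonds has come further there? And how high is the climb?

Two conventions, so that you can read what comes. On the bonds: by bond order is meant the Wiberg bond order in the IAO basis, by charge the IAO charge. On the energies: unless something else is named, an energy here is an electronic energy at B3LYP-D3(BJ)/def2-SVP in the gas phase, and a barrier is counted from the complex of the two partners.

Now walk the path from the reactant end. Look at the two gaps that have to close, one at each end of the three-atom unit. The calculation finds that 4% into the stretch of the path in which the bonds change, the electronic energy at B3LYP-D3(BJ)/def2-SVP in the gas phase stands at 4.6 kcal/mol above the complex of the two partners; C3-C7 is 2.81 Å long (bond order 0.04), O6-C8 is 2.38 Å long (0.10).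

How many stages lie beyond that point? In the computed profile, the path runs in one stage.

Next, watch each new bond on its own and ask where it reaches its midpoint. For the bond to oxygen, O6-C8 is half changed at 48% of the stretch of the path in which the bonds change. For the bond between the carbons, C3-C7 is half changed at 67% of that stretch.

And where is the top? On this same scale, the transition state comes at 53% of that stretch. Is that a saddle point of the reactant kind or of the product kind? Judged by how far the bond changes have come, the transition state is central. Which bond has come further there? The bond orders say that at the transition state, C3-C7 is less advanced than O6-C8.

How high is that top? The path's own level yields a 15.2 kcal/mol barrier in electronic energy above the complex of the two partners at B3LYP-D3(BJ)/def2-SVP in the gas phase. A second energy on the same geometry comes out as a 16.0 kcal/mol barrier in electronic energy above the complex of the two partners at ωB97M-V/def2-TZVP//B3LYP-D3(BJ)/def2-SVP in the gas phase.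

Finally, go to the product end and look once again at the same two distances, now inside a ring that is all but closed. Here, 98% into the stretch of the path in which the bonds change, the electronic energy at B3LYP-D3(BJ)/def2-SVP in the gas phase stands at 3.0 kcal/mol below the complex of the two partners; C3-C7 is 1.72 Å long (bond order 0.83), O6-C8 is 1.47 Å long (0.89).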